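Three bonds are at stake in `O=[N+]([O-])c1ccc[c:3]([C:7](=[O:4])[N-:6][Cl:2])c1>>O=[N+]([O-])c1ccc[c:3]([N:6]=[C:7]=[O:4])c1.[Cl-:2]`: C3-N6 has to form, and C3-C7 and N6-Cl2 have to break. As drawn, from left to right, this step is a Hofmann rearrangement of an N-haloamide anion to an isocyanate and a halide ion. Look at the left side, `O=[N+]([O-])c1ccc[c:3]([C:7](=[O:4])[N-:6][Cl:2])c1`, and count neighbours. N6 carries the formal negative charge and is bonded to C7 and Cl2. C7 is bonded to C3, N6 and O4, and C3 is a ring carbon. Now look at the right side, `O=[N+]([O-])c1ccc[c:3]([N:6]=[C:7]=[O:4])c1` and `[Cl-:2]`. There N6 is bonded to C3 and C7, C7 has only N6 and O4 as neighbours, and Cl2 stands alone as the chloride ion. C7-N6 rises to a double bond, as you can read from the drawing. The nitro group sits on the ring on both sides of the arrow, and you can leave it out of the bookkeeping. So you have one ring carbon, C3, trading C7 for N6 as its partner, while N6 gives up Cl2.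

We will take the open questions one at a time as you walk from the reactant end to the product end. Two conventions come next. What follows is electronic energy at B3LYP-D3(BJ)/ma-def2-SVP (with p functions on hydrogen) in a conductor-like polarizable continuum model of water wherever nothing else is named, with each barrier counted from the minimum at the reactant end of the path; the geometries were optimised in that medium too. Bond orders are Wiberg bond orders in the IAO basis.

Now watch the distances from N6 to C3 and to Cl2. At 1% of the stretch of the path in which the bonds change the electronic energy at B3LYP-D3(BJ)/ma-def2-SVP (with p functions on hydrogen) in a conductor-like polarizable continuum model of water is 4.4 kcal/mol above the minimum at the reactant end of the path, with C3-N6 at 2.30 Å (bond order 0.04), C3-C7 at 1.54 Å (0.89), N6-Cl2 at 1.89 Å (0.88).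

Do the bonds change together or one after the other? Along the path N6-Cl2 changes before C3-N6, and along the path N6-Cl2 changes before C3-C7. Where on the stretch does each bond reach its midpoint? N6-Cl2 is half changed at 32% of the stretch of the path in which the bonds change. C3-N6 is half changed at 50% of that stretch, and C3-C7 is half changed at 50% of that stretch. Along the path the bonds change in one stage.

Where does the transition state lie? The transition state comes at 39% of the stretch of the path in which the bonds change. The three forming and breaking bonds have made 43% of their change in bond order at the transition state, on average: by that measure (under 40% early, over 60% late) it is central; where it lies on the way, in per cent of the stretch, is another measure. How high is it? The calculation gives a 17.3 kcal/mol barrier in electronic energy above the minimum at the reactant end of the path at B3LYP-D3(BJ)/ma-def2-SVP (with p functions on hydrogen) in a conductor-like polarizable continuum model of water. Beside it stands a 24.5 kcal/mol barrier in electronic energy above the minimum at the reactant end of the path at ωB97M-V/def2-TZVP//B3LYP-D3(BJ)/ma-def2-SVP (with p functions on hydrogen) in a conductor-like polarizable continuum model of water. How does N6-Cl2 stand there against the other two bonds? At the transition state, N6-Cl2 is further along than C3-N6, and N6-Cl2 is further along than C3-C7 at the transition state.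

Turn now to the three bonds once more, with C3-C7 in view. At 76% of the stretch of the path in which the bonds change the electronic energy at B3LYP-D3(BJ)/ma-def2-SVP (with p functions on hydrogen) in a conductor-like polarizable continuum model of water is 14.3 kcal/mol below the minimum at the reactant end of the path, with C3-N6 at 1.48 Å (bond order 0.89), C3-C7 at 1.96 Å (0.13), N6-Cl2 at 2.86 Å (0.01). The point at 76% of that stretch is not the path's end: its energy stands 30.2 kcal/mol above the minimum at the product end of the path. The step comes with a reaction energy of -44.5 kcal/mol in electronic energy between the minima at the two ends of the path at B3LYP-D3(BJ)/ma-def2-SVP (with p functions on hydrogen) in a conductor-like polarizable continuum model of water. On the same geometries the more reliable ωB97M-V/def2-TZVP gives this step a reaction energy of -36.6 kcal/mol.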